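Faced with `O(c1c([C:8](=[O:9])/[CH:1]=[CH:4]/c2c(ccs2)C)cc(cc1)OC)C.OCC[S-:6]>>COc1ccc(OC)c(/[C:8]([O-:9])=[CH:1]/[C@@H:4](c2c(C)ccs2)[S:6]CCO)c1`, the forecaster thought of a bare thiolate in the gas phase as a strong nucleophile with a small intrinsic barrier. The drawing shows a conjugate addition of a thiolate to an unsaturated carbonyl compound. In the reactants C8 carries O9 and the dimethoxyphenyl ring, C4 carries the methylthiophene ring, and the negative charge stands on S6. One bond forms, C4-S6. C1-C4 becomes single, C8-C1 rises to a double bond and C8-O9 falls to a single bond, which leaves the negative charge on O9 in the product.

The forecaster reasoned that the anion would lie well stabilised against the polarised enone and its aryl hydrogens. It expected the hydroxyl group to keep an internal contact with sulfur, and it thought that loosening this contact would cost a little. The hydroxyl group might recover part of that cost by reaching toward O9. The forecaster judged the substrate to be not especially electrophilic. It reasoned that the methylthiophene ring would donate into the alkene and lose that conjugation on addition. It expected the dimethoxyphenyl ring to push density into the carbonyl, and it thought that the twist from the ortho methoxy group would reduce this. Both factors should raise the barrier above that of a simple enone. The forecaster reasoned that carbon-sulfur bonds were long and the energy surface soft. It concluded that the transition state should be early in bond formation.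

The scale is gas-phase electronic energy, from the two partners' complex. Behind energies and coordinates stands a neural network potential, OrbMol v2. The potential aims to copy ωB97M-V with def2-TZVPD. Energies and geometries both include a correction from a small network trained on related steps at the potential's target DFT level. The computation finds a barrier of 8.0 kcal/mol. The blind guess of 6.5 kcal/mol for the barrier turned out 1.5 kcal/mol too low. The step carries an energy of reaction of -3.8 kcal/mol between the path's two minima. A single arrangement and conformer of the partners was followed, and a lower one is not ruled out.

For the bonds, the charges and the Wiberg bond orders are from GFN2-xTB. The structure at the transition state shows C4-S6 with a bond order of 0.29 at the saddle point, beside C1-C4 with a bond order of 1.48. Around the carbonyl carbon stand C8-C1 with a bond order of 1.24 and C8-O9 with a bond order of 1.59. Turning to the partners, the substrate has taken up electron density at the saddle point, and the hydroxyethanethiolate has given up electron density at the saddle point.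

The new bond comes to C4-S6 at 1.88 Å at the product end. The forming bond measures C4-S6 at 2.56 Å at the saddle. The forecast of 2.42 Å for C4-S6 came out 0.14 Å too short. Not drawn is a hydrogen bond at the saddle point and at the end, from a hydroxyl hydrogen to O9. A hydrogen bond that is not drawn joins a hydroxyl hydrogen of the hydroxyethanethiolate to S6 at the start.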